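`CC(=O)/[CH:7]=[N+:4](/C)[O-:3].O=C[CH:6]=[CH2:8]`

I start with the bonds. C7-C8 forms. O3-C6 forms. Nothing on the list breaks outright. I take the reaction as `CC(=O)/[CH:7]=[N+:4](/C)[O-:3].O=C[CH:6]=[CH2:8]>>CC(=O)[C@@H:7]1[N:4](C)[O:3][C@@H:6](C=O)[CH2:8]1`.

I read the partners next. One is `CC(=O)/[CH:7]=[N+:4](/C)[O-:3]`. In it C7 is doubly bonded to N4, N4 carries a methyl group and the positive formal charge, and O3 carries the negative one. C7 also bears an acetyl group. The other partner is `O=C[CH:6]=[CH2:8]`. Its C8 is a methylene end, and C6 bears the aldehyde group.

Now I join them. C7 takes C8. O3 takes C6. In the drawn product C7-N4 drops to a single bond. C8-C6 drops to a single bond too. The product is `CC(=O)[C@@H:7]1[N:4](C)[O:3][C@@H:6](C=O)[CH2:8]1`, and I count five atoms in its ring. The formal charges are gone. The acetyl group stays on C7 and the aldehyde group stays on C6.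

At the saddle point the reacting atoms O3, N4, C7, C8 and C6 form a ring of five atoms, and the approach is endo.

Now I need energies, and a convention for them: the level is B3LYP-D3(BJ)/def2-SVP in the gas phase and the energies are given in electronic energy, unless something else is named; a barrier is counted from the separated molecules. The saddle point and the minima on both sides were optimised there. Every other level is a single point on those geometries.

What is open? How high is the barrier at each level? How far does the number differ from the geometry's own level?

I take the shifts one by one. I keep the name of the method and change the basis set: going from B3LYP-D3(BJ)/def2-SVP to B3LYP-D3(BJ)/6-31G(d)//B3LYP-D3(BJ)/def2-SVP, in electronic energy in the gas phase, moves the barrier, counted from the separated molecules, by 0.2 kcal/mol, which counts as about the same. The next level in my order has another name throughout: going from B3LYP-D3(BJ)/def2-SVP to PBE0-D3(BJ)/def2-TZVP//B3LYP-D3(BJ)/def2-SVP, in electronic energy in the gas phase, raises the barrier, counted from the separated molecules, by 3.3 kcal/mol. Then comes a third name: going from B3LYP-D3(BJ)/def2-SVP to ωB97M-V/def2-TZVP//B3LYP-D3(BJ)/def2-SVP, in electronic energy in the gas phase, raises the barrier, counted from the separated molecules, by 5.9 kcal/mol. One level is left: going from B3LYP-D3(BJ)/def2-SVP to ωB97X-D/def2-TZVP//B3LYP-D3(BJ)/def2-SVP, in electronic energy in the gas phase, raises the barrier, counted from the separated molecules, by 7.4 kcal/mol.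

I commit to that order and set down the barriers themselves: on the geometries optimised at B3LYP-D3(BJ)/def2-SVP, the saddle point's and those of the minima on both sides, the barrier in electronic energy above the separated molecules in the gas phase comes to 3.3 kcal/mol at B3LYP-D3(BJ)/def2-SVP, 3.5 kcal/mol at B3LYP-D3(BJ)/6-31G(d), 6.6 kcal/mol at PBE0-D3(BJ)/def2-TZVP, 9.2 kcal/mol at ωB97M-V/def2-TZVP and 10.7 kcal/mol at ωB97X-D/def2-TZVP.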